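The forecaster had a drawing, the list of bonds that change, the level and the medium. It had no number from the calculation. Any chemist can read the same drawing. The starting material is `[H]/[N:8]=[C:3](\O)[C:1](=C)[C:2]([NH2:7])=O`. C1 carries a methylene end and stands between two carbons: C2, the amide carbon bonded to N7, and C3, which carries a hydroxyl group and the imine nitrogen N8. H7 sits on N7. The products are `C=[C:1]=[C:3]([NH2:8])O` and `[NH:7]=[C:2]=O`. N7-H7 breaks, N8-H7 forms and C2-C1 breaks. C2-N7 rises to a double bond, C3-C1 rises to a double bond, and C3-N8 drops to a single bond. H7, N7, C2, C1, C3 and N8 are the reacting atoms, and at the transition state they form a ring of six atoms.

The forecaster pictured a concerted retro-ene fragmentation, with electrons shifting around that ring. It reasoned that N8 should take up the hydrogen comfortably and that the new cumulated bond from C2 to N7 should ease the cost of breaking C2-C1. The forecaster expected the step to cost energy overall, with a strong N7-H7 bond to give up. It judged that the barrier should be that of a retro-ene fragmentation in an unactivated system. The forecaster argued that the hydrogen transfer and the cleavage should run together. At the saddle point C2-C1 should be stretched past its normal value and still be unsevered. N7-H7 should be stretched too. The forecaster reasoned that an endothermic step should shift the transition state toward product. Against that, it reasoned that the synchronous character should keep it from going very far that way, and it concluded that the transition state should be central.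

Now the calculation. Barriers are counted from the minimum at the reactant end of the path; unless something else is named they are given in electronic energy, in the gas phase, at ωB97M-V/def2-TZVP//B3LYP-D3(BJ)/def2-SVP. The saddle point is a true one, with a single imaginary frequency of 303i cm-1, and the path has a single stage. For the climb to it, the calculation puts the step at a barrier of 50.6 kcal/mol in electronic energy above the minimum at the reactant end of the path at ωB97M-V/def2-TZVP//B3LYP-D3(BJ)/def2-SVP in the gas phase. The blind forecast of 42.0 kcal/mol for the barrier in electronic energy above the minimum at the reactant end of the path at ωB97M-V/def2-TZVP//B3LYP-D3(BJ)/def2-SVP in the gas phase came out 8.6 kcal/mol too low. The step as a whole carries a reaction energy in electronic energy between the minima at the two ends of the path at ωB97M-V/def2-TZVP//B3LYP-D3(BJ)/def2-SVP in the gas phase that comes to 38.1 kcal/mol.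

Next, the geometry, beginning with the migrating hydrogen. It starts on the amide nitrogen, with an N7-H7 distance of 1.02 Å at the reactant end of the path. The optimised saddle point has an N7-H7 distance of 1.95 Å at the transition state. The forecast of 1.30 Å for N7-H7 came out 0.65 Å too short. On the receiving side the structure shows an N8-H7 distance of 1.03 Å, and the finished product has an N8-H7 distance of 1.02 Å at the product end of the path.

The carbon-carbon bond that must go begins with a C2-C1 distance of 1.53 Å at the reactant end of the path. In the saddle point the calculation has a C2-C1 distance of 2.34 Å at the transition state. The forecast of 2.15 Å for C2-C1 came out 0.19 Å too short.

How far has each bond come? Here by bond order is meant the Wiberg bond order in the IAO basis, by charge the IAO charge, at B3LYP-D3(BJ)/def2-SVP. The bonds that only change their order show a C2-N7 bond order of 1.79 at the transition state, a C3-C1 bond order of 1.46 and a C3-N8 bond order of 1.26. For the hydrogen, N7-H7 has made 91% of its change in bond order, and N8-H7 has made 89% of its change in bond order. On the carbon skeleton, C2-C1 has made 80% of its change in bond order. Along the path N7-H7 and N8-H7 change together, and along the path C2-C1 lags behind N7-H7. The step has a synchronicity of 0.96 at the transition state. On average the three forming and breaking bonds stand at 87% of their change in bond order at the transition state. As for the look of the transition state, the blind forecast that the transition state would be central does not hold: the transition state is late.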